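What a forecaster could see of this step was the reaction as drawn, `CCC(=O)C[N:1](C)C.CO[CH2:9][Br:6]>>CCC(=O)C[N+:1](C)(C)[CH2:9]OC.[Br-:6]`, along with the bonds that change, the level and the medium; what it could not see was any number of the calculation. The step drawn here, read from left to right, is a Menshutkin reaction (an amine with an alkyl halide). Partner A is `CCC(=O)C[N:1](C)C`, which bears N1, and partner B is `CO[CH2:9][Br:6]`, which bears Br6 and C9. In the drawing, N1 carries two methyl groups and a methylene that leads to a ketone carbonyl, and the far side of that carbonyl bears an ethyl group. C9 carries Br6 and the oxygen of a methoxy group. N1-C9 forms and C9-Br6 breaks, so the two neutral partners become an ammonium cation with four carbons on N1 and a bromide anion.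

The forecaster reasoned that the oxygen lone pair should donate into C9 as the bromine departs. It reasoned that this donation should make C9 far more reactive than an ordinary primary halide, so the barrier should lie well below that of a plain alkyl bromide with such an amine. The forecaster thought that the polar medium should ease the growing separation of charge and lower the barrier further. The nearby carbonyl was thought to dampen the nitrogen lone pair slightly, but the nitrogen should remain a good nucleophile. The forecaster argued that the same donation should let the carbon-bromine bond stretch a long way, and that the incoming nitrogen should still sit at a long distance. It concluded that the forming bond should be far from its final length and that the transition state should be early.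

In the calculation, partner A has the HOMO of partner A at -5.7 eV at B3LYP-D3(BJ)/ma-def2-SVP (with p functions on hydrogen) and the LUMO of partner A at -0.9 eV at B3LYP-D3(BJ)/ma-def2-SVP (with p functions on hydrogen). Partner B has the HOMO of partner B at -7.7 eV at B3LYP-D3(BJ)/ma-def2-SVP (with p functions on hydrogen) and the LUMO of partner B at -0.9 eV at B3LYP-D3(BJ)/ma-def2-SVP (with p functions on hydrogen). Which pairing of frontier orbitals lies closer? The gap from the HOMO of partner A to the LUMO of partner B at B3LYP-D3(BJ)/ma-def2-SVP (with p functions on hydrogen), 4.8 eV, is smaller than the gap from the HOMO of partner B to the LUMO of partner A at B3LYP-D3(BJ)/ma-def2-SVP (with p functions on hydrogen), 6.8 eV. The path has a single stage. Its saddle point has a single imaginary frequency of 231i cm-1.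

For the energies, unless something else is named, an energy here is an electronic energy at ωB97M-V/def2-TZVP on geometries from B3LYP-D3(BJ)/ma-def2-SVP (with p functions on hydrogen) in a conductor-like polarizable continuum model of acetonitrile, and a barrier is counted from the complex of the two partners; the geometries were optimised in that medium too. Over the whole step the calculation reports a reaction energy in electronic energy between the minima at the two ends of the path at ωB97M-V/def2-TZVP//B3LYP-D3(BJ)/ma-def2-SVP (with p functions on hydrogen) in a conductor-like polarizable continuum model of acetonitrile that comes to -23.1 kcal/mol. The climb to the saddle point comes out as a barrier of 5.5 kcal/mol in electronic energy above the complex of the two partners at ωB97M-V/def2-TZVP//B3LYP-D3(BJ)/ma-def2-SVP (with p functions on hydrogen) in a conductor-like polarizable continuum model of acetonitrile. The blind forecast of 13.0 kcal/mol for the barrier in electronic energy above the complex of the two partners at ωB97M-V/def2-TZVP//B3LYP-D3(BJ)/ma-def2-SVP (with p functions on hydrogen) in a conductor-like polarizable continuum model of acetonitrile was 7.5 kcal/mol too high.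

Now the geometry, beginning at the bromine. The path opens with a C9-Br6 distance of 2.09 Å at the reactant end of the path, and the optimised saddle structure has a C9-Br6 distance of 2.48 Å at the transition state. The forecast of 2.55 Å for C9-Br6 was 0.07 Å too long, which counts as a hit. On the nitrogen side, the path closes with an N1-C9 distance of 1.54 Å at the product end of the path, and the saddle structure has an N1-C9 distance of 2.56 Å at the transition state. The forecast of 2.25 Å for N1-C9 was 0.31 Å too short.

The electronic side of the same structure remains. Charges are IAO charges and bond orders are Wiberg bond orders in the IAO basis, at B3LYP-D3(BJ)/ma-def2-SVP (with p functions on hydrogen). N1 carries -0.23 e on N1 at the reactant end of the path and -0.20 e on N1 at the transition state. C9 carries -0.03 e on C9 at the reactant end of the path and 0.08 e on C9 at the transition state. Br6 carries -0.27 e on Br6 at the reactant end of the path and -0.63 e on Br6 at the transition state. Between the partners, partner A has given up 0.11 e of charge at the transition state, and partner B has taken up 0.11 e of charge at the transition state. The bond orders of the saddle structure are an N1-C9 bond order of 0.13 at the transition state and a C9-Br6 bond order of 0.45. N1-C9 has made 12% of its change in bond order, and C9-Br6 has made 45% of its change in bond order. The two forming and breaking bonds have made 29% of their change in bond order on average. The blind forecast that the transition state would be early holds: the transition state is early.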